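Notes to self, reading from the drawing: `CC(C)[S@@:7](=[O:8])[S:4][CH2:2]c1cccc(F)c1>>CC(C)[S:7][OH:8].Fc1cccc([CH:2]=[S:4])c1`. The left side is one molecule, `CC(C)[S@@:7](=[O:8])[S:4][CH2:2]c1cccc(F)c1`. S7 is a sulfinyl sulfur: it bears an isopropyl group, the doubly bonded oxygen O8 and a single bond to S4, and it is drawn as a stereocentre. S4 is the divalent sulfur linking S7 to C2. C2 is a benzylic methylene carbon: it bears H2, one further hydrogen and a meta-fluorophenyl ring.

As drawn, from left to right, this step is a syn elimination of a thiosulfinate over five centres, giving a thiocarbonyl compound and a sulfenic acid.

H2 is the atom that changes partners: the H2-C2 bond breaks and the H2-O8 bond forms. S4-S7 breaks in the same step, and this parts the molecule into two. C2-S4 rises to a double bond and S7-O8 drops to a single bond. At the saddle point, H2, C2, S4, S7 and O8 form a ring of five atoms. New in `CC(C)[S:7][OH:8]` is the hydroxyl group of O8 and H2 on S7, which now bears just that group and the isopropyl group. New in `Fc1cccc([CH:2]=[S:4])c1` is the double bond between C2 and S4, with C2 bearing one hydrogen and the aryl ring.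

B3LYP-D3(BJ)/def2-SVP for energies, geometries and harmonic frequencies alike, an ideal gas at 298.15 K and 1 atm; in this class one molecule passes through the saddle point, and barriers count from the reactant at its lowest located minimum. To the electronic barrier are added the changes in zero-point energy and thermal enthalpy and the entropy term, which is minus the temperature times the change in entropy. For this step the calculation gives 15.5 kcal/mol in electronic energy and 12.5 kcal/mol in free energy: its correction is -3.0 kcal/mol. The corrections of 96 counted steps of the class have a median of -3.2 kcal/mol; four fifths lie from -4.1 kcal/mol to -2.8 kcal/mol; the step told here lies inside that range. With 3.2 kcal/mol taken off, the electronic barrier met the barrier in free energy within 0.9 kcal/mol in at least four of five counted steps; the same serves for a further step of the class. Here: 15.5 kcal/mol less 3.2 kcal/mol leaves 12.3 kcal/mol, against 12.5 kcal/mol computed: 0.2 kcal/mol apart, inside the margin.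

How often such an estimate holds was counted on some computed cases of the class; for further cases it may hold less often.

The def2-SVP basis is too small for the bonds of oxidised sulfur. On the same geometries the more reliable ωB97M-V/def2-TZVP gives this step an electronic barrier of 26.3 kcal/mol.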